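`CC(=O)[C:9](C)=[N+:6]=[N-:1].CC(C)[C:3]#[C:7]C`

The ring in which the bonds change has five atoms, C9, N6, N1, C3 and C7, and the reaction as drawn is `CC(=O)[C:9](C)=[N+:6]=[N-:1].CC(C)[C:3]#[C:7]C>>CC(=O)[C@@:9]1(C)[N:6]=[N:1][C:3](C(C)C)=[C:7]1C`. As drawn, from left to right, this step is a 1,3-dipolar cycloaddition of a diazo compound to an alkyne. In the diazo compound `CC(=O)[C:9](C)=[N+:6]=[N-:1]`, C9 carries a methyl group and an acetyl group and is double-bonded to N6, which bears the positive formal charge, while the terminal atom N1 bears the negative one. In the alkyne `C[C:7]#[C:3]C(C)C`, C3 carries an isopropyl group and C7 a methyl group. The product `CC(=O)[C@@:9]1(C)[N:6]=[N:1][C:3](C(C)C)=[C:7]1C` contains a ring that runs from C9 through N6, N1, C3 and C7 and back to C9, and C9 there bears four different groups.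

Comparing the two sides of the arrow, two bonds form, C9-C7 and N1-C3, and they close the ring. C9-N6 drops to a single bond. C7-C3 is drawn triple in the alkyne and double in the product, while N6-N1 is drawn double on both sides. The acetyl group, the isopropyl group and both methyl groups stay on their atoms as drawn.

In what follows, unless the sentence names something else, read every energy as electronic energy at B3LYP-D3(BJ)/def2-SVP in the gas phase and every barrier as measured from the complex of the two partners. Likewise, bond orders are Wiberg bond orders in the IAO basis. Along the path, the atoms to watch are C9 and C7, N1 and C3: the point at 2% of the stretch of the path in which the bonds change has an electronic energy at B3LYP-D3(BJ)/def2-SVP in the gas phase of 14.0 kcal/mol above the complex of the two partners, with 2.67 Å for C9-C7 (bond order 0.05), 2.52 Å for N1-C3 (0.06).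

How high does the path climb? The calculation gives a 22.0 kcal/mol barrier at B3LYP-D3(BJ)/def2-SVP in the gas phase, in electronic energy, above the complex of the two partners. Beside it stands a 23.9 kcal/mol barrier at ωB97M-V/def2-TZVP//B3LYP-D3(BJ)/def2-SVP in the gas phase, in electronic energy, above the complex of the two partners.

Where does the transition state lie? 34% of the stretch of the path in which the bonds change lies before the transition state. Judged by how far the bond changes have come at the transition state, 28% on average (under 40% early, over 60% late), the transition state is early; the per cent of the stretch says where it lies on the way, which is another measure. The transition state is s-trans: the carbonyl group on C9, which does not react, has its oxygen on the side of its bond to C9 away from the double bond C9-N6.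

Which of the two new bonds has come further at the transition state? At the transition state, N1-C3 and C9-C7 are about equally far along. Do C9-C7 and N1-C3 change together or one after the other? Along the path C9-C7 and N1-C3 change together. C9-C7 is half changed at 51% of the stretch of the path in which the bonds change, and N1-C3 is half changed at 53% of that stretch. The path runs in one stage.

Then the same atom pairs, C9 with C7 and N1 with C3, are the ones to read: the point at 76% of the stretch of the path in which the bonds change has an electronic energy at B3LYP-D3(BJ)/def2-SVP in the gas phase of 3.7 kcal/mol below the complex of the two partners, with 1.83 Å for C9-C7 (bond order 0.78), 1.76 Å for N1-C3 (0.81). From the point at 76% of that stretch the energy has 33.7 kcal/mol yet to fall to the minimum at the product end of the path. The step has a -37.4 kcal/mol reaction energy at B3LYP-D3(BJ)/def2-SVP in the gas phase, in electronic energy, between the minima at the two ends of the path.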